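Bonds to keep straight, read off `COC(=O)[CH-:2][S@+:3](C)[CH2:9][C:8](C(F)(F)F)=[CH2:4]>>COC(=O)[C@H:2]([CH2:4][C:8](C(F)(F)F)=[CH2:9])[S:3]C`: C4-C2 forms and C9-S3 breaks. As drawn, from left to right, this step is a [2,3]-sigmatropic rearrangement of an allylic sulfonium or ammonium ylide. Going through the drawing atom by atom, C2 bears the ester group and a formal negative charge, and it is bonded to S3, which bears a formal positive charge and a methyl group. From S3 the chain runs through the methylene C9 to C8, which carries the trifluoromethyl group, and on to the methylene end C4, drawn double to C8. So C2 and C4 are the two ends of the chain that have to connect. On the product side the double bond has changed places: C4-C8 drops to a single bond and C8-C9 rises to a double bond, with C9 as the new methylene end. S3 is neutral there, bonded to its methyl group and to C2. The reactant is drawn with a defined configuration at S3, the product with one at C2.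

The structures of the saddle point and of the minima on both sides were optimised at B3LYP-D3(BJ)/def2-SVP in the gas phase. Open questions: how high is the barrier there, what does the reaction energy come to, and how far do these numbers differ at PBE0-D3(BJ)/def2-TZVP and at ωB97X-D/def2-TZVP?

Barriers are counted from the reactant at its lowest located minimum; unless something else is named they are given in electronic energy, in the gas phase, at B3LYP-D3(BJ)/def2-SVP. To get from the reactant to the saddle point, the step has to pass a barrier in electronic energy above the reactant at its lowest located minimum at B3LYP-D3(BJ)/def2-SVP in the gas phase that comes to 6.5 kcal/mol. For the whole change, the calculation has a reaction energy in electronic energy between the separate, relaxed molecules of the two sides at B3LYP-D3(BJ)/def2-SVP in the gas phase that comes to -37.5 kcal/mol.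

Now the single points on those structures, taking PBE0-D3(BJ)/def2-TZVP next. Here the step faces a barrier in electronic energy above the reactant at its lowest located minimum at PBE0-D3(BJ)/def2-TZVP//B3LYP-D3(BJ)/def2-SVP in the gas phase that comes to 10.0 kcal/mol. The whole change comes out as a reaction energy in electronic energy between the separate, relaxed molecules of the two sides at PBE0-D3(BJ)/def2-TZVP//B3LYP-D3(BJ)/def2-SVP in the gas phase that comes to -31.9 kcal/mol. Put as a shift, in electronic energy in the gas phase, the change from B3LYP-D3(BJ)/def2-SVP to PBE0-D3(BJ)/def2-TZVP//B3LYP-D3(BJ)/def2-SVP raises the barrier, counted from the reactant at its lowest located minimum, by 3.5 kcal/mol.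

One more single point on the same structures remains. What stands between reactant and product this time is a barrier in electronic energy above the reactant at its lowest located minimum at ωB97X-D/def2-TZVP//B3LYP-D3(BJ)/def2-SVP in the gas phase that comes to 12.5 kcal/mol. And the whole change? The calculation arrives at a reaction energy in electronic energy between the separate, relaxed molecules of the two sides at ωB97X-D/def2-TZVP//B3LYP-D3(BJ)/def2-SVP in the gas phase that comes to -34.8 kcal/mol. As a shift, in electronic energy in the gas phase, the change from B3LYP-D3(BJ)/def2-SVP to ωB97X-D/def2-TZVP//B3LYP-D3(BJ)/def2-SVP raises the barrier, counted from the reactant at its lowest located minimum, by 6.0 kcal/mol.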